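Two new bonds have to be made in `COC(=O)[C:5]#[N+:9][N-:1]C.c1coc([C:3]#[N:6])n1>>COC(=O)[c:5]1[n:9][n:1](C)[c:3](-c2ncco2)[n:6]1`: C5-N6 and N1-C3, each joining a terminal atom of one reactant to an atom of the cyano group of the other. As drawn, from left to right, this step is a 1,3-dipolar cycloaddition of a nitrile imine to a nitrile. The nitrile imine `COC(=O)[C:5]#[N+:9][N-:1]C` is a chain of three reacting atoms, C5, N9 and N1. C5 carries a methyl ester group and is joined to N9 by a triple bond; N9 carries a formal positive charge and is joined by a single bond to N1, which carries a formal negative charge and a methyl group. The nitrile `c1coc([C:3]#[N:6])n1` holds a five-membered oxazole ring, and the ring carbon lying between its oxygen and its nitrogen carries the cyano group, with C3 attached to the ring and N6 as the terminal atom. The cyano nitrogen N6 thus meets C5, and the cyano carbon C3 meets N1: the carbon with the ester group pairs with nitrogen, and the nitrogen with the methyl group pairs with carbon. No bond breaks outright. C5-N9 drops to a double bond, and N6-C3 drops to a double bond. At the saddle point the reacting atoms form a ring of five atoms. The product `COC(=O)[c:5]1[n:9][n:1](C)[c:3](-c2ncco2)[n:6]1` is a neutral triazole whose five-membered ring is new: C5 bears the ester group, N1 the methyl group and C3 the oxazole ring, while N9 and N6 bear no substituent. The geometries come from B3LYP-D3(BJ)/def2-SVP; the barriers, electronic energies in the gas phase, count from the separated molecules. This step's barrier reads 2.7 kcal/mol at B3LYP-D3(BJ)/def2-SVP and 7.6 kcal/mol at ωB97M-V/def2-TZVP, a move by +4.9 kcal/mol. Its class, 32 steps computed alike, has a median of +3.8 kcal/mol for that change, with eight of ten from +2.6 kcal/mol to +4.9 kcal/mol: this step lies at the upper edge of that span. A next step of this class computed alike: its barrier at B3LYP-D3(BJ)/def2-SVP plus the class's median, give or take 1.2 kcal/mol, is what to expect at ωB97M-V/def2-TZVP: it held in eight of ten or more of these steps. This step's own sum, 6.5 kcal/mol, misses its barrier at ωB97M-V/def2-TZVP by 1.1 kcal/mol: within the allowance; without the median added the miss is 4.9 kcal/mol; this step is itself among the 32 steps counted.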